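I start with the bonds that have to be made and broken, and I read them off the drawing: `c1cc([CH:7]=[CH2:8])cs1.N#Cc1cccc([C:4](=[O:1])[O:10][OH:9])c1>>c1cc([C@H:7]2[CH2:8][O:9]2)cs1.N#Cc1cccc([C:4]([OH:1])=[O:10])c1`. Three bonds form: C8-O9, C7-O9 and H9-O1. Two bonds break: O9-H9 and O9-O10. C7 and C8 are the two alkene carbons. C7 is bonded to the ring, and C8 is a methylene end. O9 is the peroxide oxygen that carries H9, and O10 is the peroxide oxygen bonded to C4. O1 is the carbonyl oxygen on C4. So O9 ends up bonded to both C7 and C8, and H9 ends up on O1. C8-C7 drops to a single bond. C4-O1 drops to a single bond. O10-C4 rises to a double bond. The products are `c1cc([C@H]2CO2)cs1` and `N#Cc1cccc(C(=O)O)c1`. The first of them holds a three-membered ring of two carbons and one oxygen.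

As drawn, from left to right, this step is an epoxidation of an alkene by a peracid (the Prilezhaev reaction).

Now I put my questions down. How high is the barrier of this step? From which starting point is it counted? What becomes of the number when the geometries stay and the level of theory changes? Where does the step end?

I need a convention before any energy. What follows is electronic energy at ωB97M-V/def2-TZVP on geometries from B3LYP-D3(BJ)/def2-SVP in the gas phase wherever nothing else is named, with each barrier counted from the separated molecules. For this saddle point the calculation finds a barrier in electronic energy above the separated molecules at ωB97M-V/def2-TZVP//B3LYP-D3(BJ)/def2-SVP in the gas phase that comes to 20.6 kcal/mol.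

That settles one number, so I turn to the starting point. The two partners can also sit together in a complex at the reactant end of the path. That minimum is a second zero. The same saddle point has a barrier in electronic energy above the complex of the two partners at ωB97M-V/def2-TZVP//B3LYP-D3(BJ)/def2-SVP in the gas phase that comes to 29.3 kcal/mol. How far apart do the two zeros lie? Counted from the complex of the two partners the barrier in electronic energy at B3LYP-D3(BJ)/def2-SVP in the gas phase is 11.8 kcal/mol higher than counted from the separated molecules. One caution: in a basis of this size each partner borrows the other's basis functions once the two are close, which lowers the complex and the transition state by a few kcal/mol against the separated molecules (basis-set superposition).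

Next comes the level of theory. I hold the structures fixed and change only the method for the energy. Side by side, on the geometries optimised at B3LYP-D3(BJ)/def2-SVP, the saddle point's and those of the minima on both sides, the barrier in electronic energy above the separated molecules in the gas phase comes to 9.1 kcal/mol at B3LYP-D3(BJ)/def2-SVP, 9.8 kcal/mol at B3LYP-D3(BJ)/def2-TZVP, 13.6 kcal/mol at PBE0-D3(BJ)/def2-TZVP, 19.5 kcal/mol at ωB97X-D/def2-SVP and 20.6 kcal/mol at ωB97M-V/def2-TZVP. Now I take each one against the level of the geometries. I begin with the same functional and the basis change. Going from B3LYP-D3(BJ)/def2-SVP to B3LYP-D3(BJ)/def2-TZVP//B3LYP-D3(BJ)/def2-SVP, in electronic energy in the gas phase, moves the barrier, counted from the separated molecules, by 0.7 kcal/mol, which counts as about the same. Then I change the functional as well. Going from B3LYP-D3(BJ)/def2-SVP to PBE0-D3(BJ)/def2-TZVP//B3LYP-D3(BJ)/def2-SVP, in electronic energy in the gas phase, raises the barrier, counted from the separated molecules, by 4.5 kcal/mol. One more comparison remains. Going from B3LYP-D3(BJ)/def2-SVP to ωB97X-D/def2-SVP//B3LYP-D3(BJ)/def2-SVP, in electronic energy in the gas phase, raises the barrier, counted from the separated molecules, by 10.4 kcal/mol.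

That leaves the far end of the path. The step has a -51.3 kcal/mol reaction energy in electronic energy between the minima at the two ends of the path at B3LYP-D3(BJ)/def2-SVP in the gas phase. The path shows a -52.3 kcal/mol reaction energy in electronic energy between the minima at the two ends of the path at ωB97M-V/def2-TZVP//B3LYP-D3(BJ)/def2-SVP in the gas phase.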